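`C[C:8]#[N+:3][O-:9].COB(OC)[C:1]#[CH:2]>>COB(OC)[c:1]1[o:9][n:3][c:8](C)[cH:2]1`

`C=C[C:8]#[N+:3][O-:9].COB(OC)[C:1]#[CH:2]>>C=C[c:8]1[n:3][o:9][c:1](B(OC)OC)[cH:2]1`

The pair shown is made of two reactions of a single class: each time, from left to right as drawn, a 1,3-dipolar cycloaddition of a nitrile oxide to an alkyne.

The methyl member and the vinyl member start from one and the same alkyne: C1 carries boron with its two methoxy groups, C2 carries hydrogen, and a triple bond joins them. The second molecule on the left-hand side of each is a nitrile oxide, with carbon C8 triple-bonded to N3 and N3 singly bonded to O9; N3 bears a formal plus charge and O9 a formal minus charge. On the right-hand side of each stands one molecule, with a five-membered ring of C1, C2, C8, N3 and O9. Two bonds are new there: C8-C2 forms and O9-C1 forms. The triple bonds C8-N3 and C2-C1 are gone, and each of these pairs of atoms is joined by a double bond in the ring. The formal charges on N3 and O9 are gone as well. The one group that changes is the substituent on C8: a methyl group in the methyl member, a vinyl group in the vinyl member. On both sides it sits directly on C8, an atom that gains a new bond; in the ring, that places it on the carbon between N3 and C2.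

Lower means more negative or less positive, and a lower member is named only where the two differ by more than 1.0 kcal/mol; structures are not part of the comparison: reactants and products are the gas-phase ones in both media; both reaction energies are defined alike: the difference between the separate, relaxed molecules of the two sides, with the left-hand side subtracted; neither the kind of energy nor the level changes: each number is an electronic reaction energy at B3LYP-D3(BJ)/def2-SVP.

In the gas phase the reaction energy of the methyl member is -78.1 kcal/mol and that of the vinyl member -78.1 kcal/mol: to the tenth the two values agree, too close to call.

Taken in a conductor-like polarizable continuum model of acetonitrile, the reaction energy is -74.2 kcal/mol in the methyl member's case and -75.4 kcal/mol in the vinyl member's: the vinyl member is lower in reaction energy by 1.2 kcal/mol.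

Run the vinyl member's reaction forwards and the methyl member's backwards, on paper: the energy of that exchange is the vinyl member's reaction energy less the methyl member's.

Putting the conductor-like model of acetonitrile in place of the gas phase shifts the methyl member's reaction energy by +3.9 kcal/mol and the vinyl member's by +2.7 kcal/mol; the difference reads 0.0 kcal/mol in the gas phase and -1.2 kcal/mol in the conductor-like model of acetonitrile and so changes by 1.2 kcal/mol.

For 245 counted pairs from 172 reactions of the class, one reaction energy shifts by 2.1 kcal/mol and a pair's difference by 0.4 kcal/mol (median sizes); in eight pairs out of ten the difference changes by 0.9 kcal/mol at most; ranking is possible in the gas phase for 156 pairs: in the conductor-like model of acetonitrile the ranking comes out the same in 139, opposite in none, too close to call in 17; this pair is one of the pairs counted for the class.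

Given a further pair from this class, take the difference in the conductor-like model of acetonitrile to be its value in the gas phase: within 0.9 kcal/mol of that value eight times out of ten; of the 156 ranked pairs the ranking survives in 139; single reaction energies are shifted at least twice as much, 2.1 kcal/mol against 0.4 kcal/mol in the median; whether the continuum model is right in itself, these counts do not say.

Carried over unchanged, this pair's difference would be off by 1.2 kcal/mol, outside the 0.9 kcal/mol allowed; and a ranking is possible in the conductor-like model of acetonitrile (the vinyl member lower) but not in the gas phase.

How often such an estimate holds was counted on some computed cases of the class; for further cases it may hold less often.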